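The question: how high is the barrier of this step at each of six levels of theory, and by how much does each level differ from the one at which the geometry was found?

The structures are `Brc1ccc([C@@H:1]([CH2:7][CH:5]=[CH2:6])[CH:4]=[CH2:2])cc1>>Brc1ccc(/[CH:1]=[CH:4]/[CH2:2][CH2:6][CH:5]=[CH2:7])cc1`: C1 bears a hydrogen, a para-bromophenyl group, a vinyl group made of C4 and C2, and an allyl chain running C7, C5, C6. The two alkene ends C2 and C6 are the atoms that meet, so C6-C2 forms and C7-C1 breaks. C5-C7 rises to a double bond and C1-C4 rises to a double bond, while C6-C5 drops to a single bond and C4-C2 drops to a single bond. The para-bromophenyl group stays on C1, now a carbon of the double bond C1-C4. As drawn, from left to right, this step is a Cope rearrangement. At the saddle point the reacting atoms form a ring of six atoms, in a boat shape.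

The saddle point and the minima on both sides were optimised at B3LYP-D3(BJ)/def2-SVP; every other level is a single point on those geometries. What barrier does each level assign to this step, what reaction energy, and how large is each shift? Unless something else is named, an energy here is an electronic energy at B3LYP-D3(BJ)/def2-SVP in the gas phase and a barrier is counted from the reactant at its lowest located minimum. The optimised saddle point gives a barrier of 34.3 kcal/mol above the reactant at its lowest located minimum, in electronic energy at B3LYP-D3(BJ)/def2-SVP in the gas phase. The opening single point gives a barrier of 36.4 kcal/mol above the reactant at its lowest located minimum, in electronic energy at B3LYP/6-31G(d)//B3LYP-D3(BJ)/def2-SVP in the gas phase. Next in the series comes a barrier of 37.9 kcal/mol above the reactant at its lowest located minimum, in electronic energy at PBE0-D3(BJ)/def2-SVP//B3LYP-D3(BJ)/def2-SVP in the gas phase. The same functional with a second basis set gives a barrier of 37.2 kcal/mol above the reactant at its lowest located minimum, in electronic energy at PBE0-D3(BJ)/def2-TZVP//B3LYP-D3(BJ)/def2-SVP in the gas phase. One of the two remaining levels gives a barrier of 44.0 kcal/mol above the reactant at its lowest located minimum, in electronic energy at ωB97X-D/def2-SVP//B3LYP-D3(BJ)/def2-SVP in the gas phase. The series closes with a barrier of 43.9 kcal/mol above the reactant at its lowest located minimum, in electronic energy at ωB97M-V/def2-TZVP//B3LYP-D3(BJ)/def2-SVP in the gas phase.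

Now the reaction energies, in the same order of levels. The geometry's own level assigns the step a -5.8 kcal/mol reaction energy between the reactant and the product, each at its lowest located minimum, in electronic energy at B3LYP-D3(BJ)/def2-SVP in the gas phase. The opening single point assigns it a -8.0 kcal/mol reaction energy between the reactant and the product, each at its lowest located minimum, in electronic energy at B3LYP/6-31G(d)//B3LYP-D3(BJ)/def2-SVP in the gas phase. Then come a -5.8 kcal/mol reaction energy between the reactant and the product, each at its lowest located minimum, in electronic energy at PBE0-D3(BJ)/def2-SVP//B3LYP-D3(BJ)/def2-SVP in the gas phase and a -5.3 kcal/mol reaction energy between the reactant and the product, each at its lowest located minimum, in electronic energy at PBE0-D3(BJ)/def2-TZVP//B3LYP-D3(BJ)/def2-SVP in the gas phase. The series closes with a -4.5 kcal/mol reaction energy between the reactant and the product, each at its lowest located minimum, in electronic energy at ωB97X-D/def2-SVP//B3LYP-D3(BJ)/def2-SVP in the gas phase and a -3.3 kcal/mol reaction energy between the reactant and the product, each at its lowest located minimum, in electronic energy at ωB97M-V/def2-TZVP//B3LYP-D3(BJ)/def2-SVP in the gas phase.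

The last part of the question concerns the shift of each barrier against the geometry's own level. Beginning with the opening single point, set against B3LYP-D3(BJ)/def2-SVP, B3LYP/6-31G(d)//B3LYP-D3(BJ)/def2-SVP raises the barrier, counted from the reactant at its lowest located minimum, by 2.1 kcal/mol; both barriers are in electronic energy in the gas phase. For the next level, set against B3LYP-D3(BJ)/def2-SVP, PBE0-D3(BJ)/def2-SVP//B3LYP-D3(BJ)/def2-SVP raises the barrier, counted from the reactant at its lowest located minimum, by 3.6 kcal/mol; both barriers are in electronic energy in the gas phase. With the second basis set, set against B3LYP-D3(BJ)/def2-SVP, PBE0-D3(BJ)/def2-TZVP//B3LYP-D3(BJ)/def2-SVP raises the barrier, counted from the reactant at its lowest located minimum, by 2.9 kcal/mol; both barriers are in electronic energy in the gas phase. Then, set against B3LYP-D3(BJ)/def2-SVP, ωB97X-D/def2-SVP//B3LYP-D3(BJ)/def2-SVP raises the barrier, counted from the reactant at its lowest located minimum, by 9.7 kcal/mol; both barriers are in electronic energy in the gas phase. Finally, set against B3LYP-D3(BJ)/def2-SVP, ωB97M-V/def2-TZVP//B3LYP-D3(BJ)/def2-SVP raises the barrier, counted from the reactant at its lowest located minimum, by 9.6 kcal/mol; both barriers are in electronic energy in the gas phase.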